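Which bonds have to be made and broken between the labelled atoms can be read from the reaction as drawn: `[N-:3]=[N+:6]=[O:9].CC(=O)[C:2]1=[CH:7]CCCC1>>CC(=O)[C@:2]12CCCC[C@H:7]1[N:3]=[N:6][O:9]2`. The step drawn here, read from left to right, is a 1,3-dipolar cycloaddition of nitrous oxide to an alkene. Two bonds form, O9-C2 and N3-C7, and no bond breaks. O9-N6 drops to a single bond, and C2-C7 drops to a single bond. N3 and N6 are joined by a double bond in both drawings. Nitrous oxide, `[N-:3]=[N+:6]=[O:9]`, is an open chain of three atoms in the order N3, N6, O9, with a double bond on each side of the central N6. N3 carries the formal negative charge, N6 carries the formal positive charge, and O9 carries none. The alkene, `CC(=O)[C:2]1=[CH:7]CCCC1`, is a six-membered carbocycle with one double bond in the ring, between C2 and C7. C2 bears the acetyl group and no hydrogen, while C7 bears one hydrogen. The other four ring atoms are methylene groups, and they stay as drawn, as does the acetyl group. The oxygen end of the chain goes to the acetyl-bearing C2, and the nitrogen end, N3, goes to C7. At the saddle point the reacting atoms form a ring of five atoms, and the acetyl carbonyl group there is s-cis to the reacting C2-C7 double bond. The product, `CC(=O)[C@:2]12CCCC[C@H:7]1[N:3]=[N:6][O:9]2`, holds a new ring through C2, C7, N3, N6 and O9, which shares C2 and C7 with the carbocycle. C2 now bears O9 beside the acetyl group, C7 bears N3 beside its hydrogen, both are stereocentres as drawn, and the formal charges are gone. The geometries come from B3LYP-D3(BJ)/def2-SVP; the barriers, electronic energies in the gas phase, count from the separated molecules. This step's barrier reads 25.2 kcal/mol at B3LYP-D3(BJ)/def2-SVP and 29.5 kcal/mol at B3LYP-D3(BJ)/def2-TZVP, a move by +4.3 kcal/mol. For that change the class's median is +3.5 kcal/mol over 75 steps computed alike; eight of ten lie between +3.0 kcal/mol and +4.0 kcal/mol; this step lies over the upper end of that span. The barrier at B3LYP-D3(BJ)/def2-SVP with the class's median added came within 0.5 kcal/mol of the barrier at B3LYP-D3(BJ)/def2-TZVP in eight of ten or more of these steps: allow for as much on a next step of the class. For this step the sum is 28.7 kcal/mol and the barrier at B3LYP-D3(BJ)/def2-TZVP 29.5 kcal/mol: 0.8 kcal/mol apart, outside the allowance; with nothing added the two barriers lie 4.3 kcal/mol apart; this step is one of the 75 steps counted.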